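Notes on one saddle point and the several barriers it gets quoted with. In `O=[C:8]=[CH:5]Br` a bromine and a hydrogen sit on C5, and its neighbour C8 is the carbonyl carbon. In `C[C:2](F)=[C:9]=O` a methyl group and a fluorine sit on C2, and its neighbour C9 is the carbonyl carbon. The whole step as drawn: `O=[C:8]=[CH:5]Br.C[C:2](F)=[C:9]=O>>C[C@@:2]1(F)[C:8](=O)[C@@H:5](Br)[C:9]1=O`. The step drawn here, read from left to right, is a [2+2] cycloaddition of two ketenes to a cyclobutane-1,3-dione. C5-C9 and C8-C2 are the new bonds, while C5-C8 and C2-C9 each drop to a single bond. The product `C[C@]1(F)C(=O)[C@H](Br)C1=O` is a four-membered carbon ring with its two ketone groups across from one another.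

What should this cost? The forecaster reasoned that the fluorine on C2 would destabilize the cumulene and make C9 more electrophilic. It reasoned that this would lower the barrier and deepen the well. The forecaster expected the bromine to keep C5 reasonably nucleophilic. The forecaster thought that organizing two molecules into a four-center arrangement with poor orbital alignment would cost energy. For the overall energy, the forecaster reasoned that weak cumulene double bonds would become strong ketone bonds and new single bonds. It expected the four-membered ring to give some of that gain back.

Now the numbers, with the convention stated once: energies are given in electronic energy at ωB97M-V/def2-TZVP//B3LYP-D3(BJ)/def2-SVP in the gas phase, unless something else is named, and a barrier is counted from the separated molecules. The saddle point stands at a barrier of 8.2 kcal/mol in electronic energy above the separated molecules at ωB97M-V/def2-TZVP//B3LYP-D3(BJ)/def2-SVP in the gas phase. The blind forecast of 23.0 kcal/mol for the barrier in electronic energy above the separated molecules at ωB97M-V/def2-TZVP//B3LYP-D3(BJ)/def2-SVP in the gas phase lies 14.8 kcal/mol over the calculated value.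

From where else can the count start? The complex of the two partners is the obvious other zero, and from there the calculation has a barrier of 11.3 kcal/mol in electronic energy above the complex of the two partners at ωB97M-V/def2-TZVP//B3LYP-D3(BJ)/def2-SVP in the gas phase. On the geometry's own terms, counted from the complex of the two partners the barrier in electronic energy at B3LYP-D3(BJ)/def2-SVP in the gas phase is 5.2 kcal/mol higher than counted from the separated molecules. Keep basis-set superposition in mind: with a double-zeta basis, partners that sit close use each other's basis functions, so the complex and the saddle point both come out a few kcal/mol too low relative to the separated molecules.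

Next question: what happens to the same structures under other functionals? Here all of them stand in one line: the barrier in electronic energy above the separated molecules in the gas phase, always with the saddle point and the minima on both sides as optimised at B3LYP-D3(BJ)/def2-SVP, comes to 3.0 kcal/mol at B3LYP-D3(BJ)/def2-SVP, 5.2 kcal/mol at M06-2X/6-31G(d), 3.3 kcal/mol at PBE0-D3(BJ)/def2-TZVP, 7.1 kcal/mol at ωB97X-D/def2-SVP and 8.2 kcal/mol at ωB97M-V/def2-TZVP. Taken one at a time, going from B3LYP-D3(BJ)/def2-SVP to ωB97X-D/def2-SVP//B3LYP-D3(BJ)/def2-SVP, in electronic energy in the gas phase, raises the barrier, counted from the separated molecules, by 4.0 kcal/mol, and going from B3LYP-D3(BJ)/def2-SVP to M06-2X/6-31G(d)//B3LYP-D3(BJ)/def2-SVP, in electronic energy in the gas phase, raises the barrier, counted from the separated molecules, by 2.2 kcal/mol. The remaining comparison reads differently: going from B3LYP-D3(BJ)/def2-SVP to PBE0-D3(BJ)/def2-TZVP//B3LYP-D3(BJ)/def2-SVP, in electronic energy in the gas phase, moves the barrier, counted from the separated molecules, by 0.2 kcal/mol, which counts as about the same.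

Solvent comes last, with two continuum models for each medium. Going from the gas phase to a conductor-like polarizable continuum model of toluene at B3LYP-D3(BJ)/def2-SVP, in electronic energy, lowers the barrier, counted from the separated molecules, by 1.6 kcal/mol, and going from the gas phase to the SMD (solvation model based on density) continuum model of toluene at B3LYP-D3(BJ)/def2-SVP, in electronic energy, lowers the barrier, counted from the separated molecules, by 1.5 kcal/mol. The second medium gets the same treatment: going from the gas phase to a conductor-like polarizable continuum model of acetonitrile at B3LYP-D3(BJ)/def2-SVP, in electronic energy, lowers the barrier, counted from the separated molecules, by 3.2 kcal/mol, and going from the gas phase to the SMD (solvation model based on density) continuum model of acetonitrile at B3LYP-D3(BJ)/def2-SVP, in electronic energy, lowers the barrier, counted from the separated molecules, by 3.1 kcal/mol.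

Where does the step lead? The path closes with a reaction energy of -36.6 kcal/mol in electronic energy between the minima at the two ends of the path at ωB97M-V/def2-TZVP//B3LYP-D3(BJ)/def2-SVP in the gas phase. The same path shows a reaction energy of -33.9 kcal/mol in electronic energy between the minima at the two ends of the path at B3LYP-D3(BJ)/def2-SVP in the gas phase. The step also carries a reaction energy of -39.6 kcal/mol in electronic energy between the separate, relaxed molecules of the two sides at ωB97M-V/def2-TZVP//B3LYP-D3(BJ)/def2-SVP in the gas phase. On the energy of the whole step, the blind forecast of -30.0 kcal/mol for the reaction energy in electronic energy between the separate, relaxed molecules of the two sides at ωB97M-V/def2-TZVP//B3LYP-D3(BJ)/def2-SVP in the gas phase lies 9.6 kcal/mol over the calculated value.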